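`C[C@@H:4](C[C:7](O)=[CH2:5])[C:3](=O)O>>C[C@H:4]1C[C@@:7]1(O)[CH2:5][C:3](=O)O` sets out the case. The reactant is an open chain that carries an enol, with its hydroxyl group and terminal methylene, and a carboxylic acid on a methyl-bearing carbon; the product holds a three-membered carbon ring with a hydroxyl group on one ring carbon and an acetic acid side chain. As drawn, C4-C7 forms, C3-C5 forms and C4-C3 breaks, while the enol double bond C7-C5 drops to a single bond.

In the order reactant end of the path, transition state, product end, the bonds that change have these Wiberg orders (IAO basis, at B3LYP-D3(BJ)/def2-SVP): C4-C7 0.00, 0.20, 0.93; C3-C5 0.00, 0.84, 0.97; C4-C3 0.94, 0.58, 0.00; C7-C5 1.82, 1.04, 0.97. C3-C5 joins the carboxyl carbon to the methylene end of the enol, and C4-C7 is the bond that closes the three-membered ring; in the calculation, among the bonds that form or break the one furthest along at the transition state is C3-C5, which forms, at 87% of its change in bond order; the one least far along is C4-C7, which forms, at 21%. The synchronicity at the transition state is 0.61: it is counted only over the bonds that form or break (C4-C7, C3-C5 and C4-C3), not over those that only change their order, and 1 would mean that all of them have gone through the same share of their change in bond order.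

Atom by atom, the IAO charge, at B3LYP-D3(BJ)/def2-SVP, in e at the reactant end of the path, the transition state, the product end: C4 -0.13, -0.20, -0.14; C3 0.53, 0.45, 0.53; C5 -0.41, -0.34, -0.31; C7 0.23, 0.41, 0.22. C7 is the enol carbon that bears the hydroxyl group and becomes the ring carbon carrying both that group and the side chain; at the transition state C7 is more positive than at the reactant end of the path, by 0.18 e, and than at the product end, by 0.19 e. Taken together, the labelled atoms bear more charge, whatever its sign, at the transition state than at either end of the path. The Wiberg orders of an atom's own changing bonds, summed at the reactant end of the path, then at the transition state, then at the product end: C7 (C4-C7 and C7-C5): 1.82, 1.24, 1.90, with its lowest value at the transition state. Where a labelled carbon or hydrogen atom with two or more changing bonds is more positive at the transition state than at either end of the path, the sum of these bonds' orders is lowest at the transition state, by 0.10 or more against both ends, in 84 of every 100 such atoms in the steps computed for this set as this one was, neither lowest nor highest by that much in 15, and highest in 1; C7 belongs to the 84 with the lowest sum at the transition state. For the migration of the carboxyl group from C4 to C5 through the ring of four reacting atoms, the calculation gives a barrier in electronic energy above the minimum at the reactant end of the path at ωB97M-V/def2-TZVP//B3LYP-D3(BJ)/def2-SVP in the gas phase that comes to 73.0 kcal/mol.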